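`[CH:6]#[N+:7][CH2-:9].FC[C:5]#[CH:1]>>FC[C:5]1=[CH:1][CH2:9][N:7]=[CH:6]1`

`[CH:6]#[N+:7][CH2-:9].COC(=O)CC[C:5]#[CH:1]>>COC(=O)CC[C:5]1=[CH:1][CH2:9][N:7]=[CH:6]1`

The two reactions drawn here belong to one class: read from left to right, each is a 1,3-dipolar cycloaddition of a nitrile ylide to an alkyne.

The single change between the two structures lies on the alkyne: the fluoro member has a fluorine atom where the (methoxycarbonyl)methyl member has a (methoxycarbonyl)methyl group. In both members this group stands on the unlabelled methylene carbon bonded to C5. That places it next to an atom that gains a bond, and on none of the reacting atoms itself. The alkyne is terminal: C1 bears a hydrogen, and C5 bears that methylene carbon. The other partner is the same nitrile ylide in both reactions, a chain of three heavy atoms. C6 bears one hydrogen and is joined to N7, which carries the formal plus charge; N7 is joined to the methylene carbon C9, which carries the formal minus charge. In both reactions two bonds form, C6-C5 and C9-C1, and none is drawn as breaking. The C5-C1 triple bond becomes a double bond, and so does the C6-N7 triple bond. Each product is a five-membered ring with one nitrogen atom and no formal charges. Around that ring, C5 is double-bonded to C1, C1 is bonded to C9, C9 to N7, N7 is double-bonded to C6, and C6 closes onto C5. The changed group stays in place in the product, on the methylene carbon attached to C5.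

Both members' barriers are counted from the separated molecules; every barrier below is computed at B3LYP-D3(BJ)/def2-SVP in the gas phase; a gap is called only where it is larger than 1.0 kcal/mol; both kinds of energy are asked on one set of geometries, optimised at B3LYP-D3(BJ)/def2-SVP, with the harmonic frequencies from there; to get the zero-point-corrected energy, the harmonic vibrations' zero-point energy is added to the electronic energy.

In electronic energy one finds a barrier of 3.2 kcal/mol for the fluoro member and of 6.3 kcal/mol for the (methoxycarbonyl)methyl member; the gap is 3.1 kcal/mol, and the lower barrier is the fluoro member's.

The barriers in the zero-point-corrected energy are 4.5 kcal/mol for the fluoro member and 7.8 kcal/mol for the (methoxycarbonyl)methyl member; the fluoro member's is the lower by 3.3 kcal/mol.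

With the change of the kind of energy the fluoro member's barrier moves by +1.3 kcal/mol and the (methoxycarbonyl)methyl member's by +1.5 kcal/mol; the gap between the two, counted as the (methoxycarbonyl)methyl member's barrier less the fluoro member's, changes from +3.1 kcal/mol to +3.3 kcal/mol, by 0.2 kcal/mol.

Among 136 counted pairs that 153 reactions of the class form, the sizes of the moves have these medians: 0.9 kcal/mol for a barrier, 0.2 kcal/mol for a gap; for eight of ten gaps the move is 0.4 kcal/mol or less; the order that is called in electronic energy, in 99 pairs, stands in the zero-point-corrected energy in 94, is turned round in none and is too close to call in 5; this pair is one of those counted.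

When a further pair of the class is taken up, the gap in the zero-point-corrected energy is estimated as the gap in electronic energy, plus or minus 0.4 kcal/mol in eight cases of ten; against a gap's 0.2 kcal/mol, a barrier's own median move is 0.9 kcal/mol: twice as much or more; these numbers are on the change of the kind of energy alone, not on how true the harmonic treatment is.

This pair's gap moves by 0.2 kcal/mol, within the 0.4 kcal/mol that eight of ten keep; and the order stands: the lower barrier is the fluoro member's in electronic energy and in the zero-point-corrected energy.

How often such an estimate holds was counted on some computed cases of the class; for further cases it may hold less often.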